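First thought on seeing `COCc1cccc[n:8]1.C=C[CH2:3][Cl:7]>>C=C[CH2:3][n+:8]1ccccc1COC.[Cl-:7]`: the forecaster reasoned that N8 should attack C3 and push chloride out.

As drawn, from left to right, this step is a Menshutkin-type alkylation of an azine at nitrogen by an alkyl halide. Partner A is `COCc1cccc[n:8]1`, which bears N8, and partner B is `C=C[CH2:3][Cl:7]`, which bears C3 and Cl7. The ring of partner A has six atoms, one of them nitrogen. The methoxymethyl group sits on the ring carbon next to N8. Partner B is a chain of three carbons, with a terminal double bond at one end and chlorine on C3 at the other. On the drawing, N8-C3 forms and C3-Cl7 breaks. Chloride leaves as the free anion, and N8 ends up in the ring with a formal positive charge.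

Back to the forecaster's reasoning. The forecaster reasoned that the group next to N8 should stand in the way of the attack and raise the barrier. It reasoned that the vinyl group on C3 should lower the barrier by conjugating with the positive character developing there. Chloride should be a good leaving group, and the polar medium should stabilise the charge separation along the path. The forecaster argued that making an ion pair from neutral partners should still carry an intrinsic cost. The forecaster judged that these effects should balance at one figure for the barrier above the complex of the partners. For the geometry, the forecaster pictured a central transition state between the complex and the ion pair. C3-Cl7 should be stretched well past its normal length there, with N8-C3 still long. The forecaster guessed one value for each of these two distances.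

Now the calculation, geometry to begin with. The saddle point has a single imaginary frequency of 332i cm-1. Of the stretching of the two forming and breaking bonds in the imaginary mode, N8-C3 makes up 47%.

Take the bond that breaks, which enters with a C3-Cl7 distance of 1.85 Å at the reactant end of the path. The optimised saddle point has a C3-Cl7 distance of 2.40 Å at the transition state. The forecast of 2.35 Å for C3-Cl7 is 0.05 Å shorter than the calculated value and counts as a hit.

Next the bond being made. For scale, the finished bond comes to an N8-C3 distance of 1.49 Å at the product end of the path. The saddle-point geometry carries an N8-C3 distance of 2.30 Å at the transition state. The forecast of 2.15 Å for N8-C3 is 0.15 Å shorter than the calculated value and counts as a hit.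

Charges are IAO charges and bond orders are Wiberg bond orders in the IAO basis, at B3LYP-D3(BJ)/ma-def2-SVP (with p functions on hydrogen). How far have the two bonds come? The calculation has an N8-C3 bond order of 0.24 at the transition state and a C3-Cl7 bond order of 0.41. N8-C3 has made 26% of its change in bond order, and C3-Cl7 has made 56% of its change in bond order. C3-Cl7 is further along than N8-C3 at the transition state. On average the two forming and breaking bonds stand at 41% of their change in bond order at the transition state, and the calculation adds a synchronicity of 0.64 at the transition state. The blind forecast that the transition state would be central holds: the saddle point is central.

Charge next. Cl7 shows a charge of -0.20 e on Cl7 at the reactant end of the path and then a charge of -0.66 e on Cl7 at the transition state. N8 shows a charge of -0.34 e on N8 at the reactant end of the path and then a charge of -0.22 e on N8 at the transition state. Per molecule, partner A has given up 0.22 e of charge at the transition state, and partner B has taken up 0.22 e of charge at the transition state.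

Now the energies. Energies are given in electronic energy at M06-2X/def2-TZVP//B3LYP-D3(BJ)/ma-def2-SVP (with p functions on hydrogen) in a conductor-like polarizable continuum model of acetonitrile, unless something else is named, and a barrier is counted from the complex of the two partners; the geometries were optimised in that medium too. Getting each partner into its saddle-point shape costs energy, and the electronic distortion energy of partner B at B3LYP-D3(BJ)/ma-def2-SVP (with p functions on hydrogen) in a conductor-like polarizable continuum model of acetonitrile, 16.5 kcal/mol, is larger than that of partner A, 0.5 kcal/mol. Against that cost stands an electronic interaction energy of -7.8 kcal/mol between the two distorted partners at the transition state at B3LYP-D3(BJ)/ma-def2-SVP (with p functions on hydrogen) in a conductor-like polarizable continuum model of acetonitrile.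

Frontier orbitals, for the record. The gap from the HOMO of partner A to the LUMO of partner B at B3LYP-D3(BJ)/ma-def2-SVP (with p functions on hydrogen), 6.3 eV, and the gap from the HOMO of partner B to the LUMO of partner A at B3LYP-D3(BJ)/ma-def2-SVP (with p functions on hydrogen), 6.5 eV, are about the same.

Then the two ends of the step. Overall the calculation arrives at a reaction energy in electronic energy between the minima at the two ends of the path at M06-2X/def2-TZVP//B3LYP-D3(BJ)/ma-def2-SVP (with p functions on hydrogen) in a conductor-like polarizable continuum model of acetonitrile that comes to -11.6 kcal/mol.

That leaves the climb itself. One figure from the calculation is a barrier of 9.1 kcal/mol in electronic energy above the separated molecules at B3LYP-D3(BJ)/ma-def2-SVP (with p functions on hydrogen) in a conductor-like polarizable continuum model of acetonitrile. The other is a barrier of 23.1 kcal/mol in electronic energy above the complex of the two partners at M06-2X/def2-TZVP//B3LYP-D3(BJ)/ma-def2-SVP (with p functions on hydrogen) in a conductor-like polarizable continuum model of acetonitrile. The blind forecast of 22.0 kcal/mol for the barrier in electronic energy above the complex of the two partners at M06-2X/def2-TZVP//B3LYP-D3(BJ)/ma-def2-SVP (with p functions on hydrogen) in a conductor-like polarizable continuum model of acetonitrile lies 1.1 kcal/mol under the calculated value and counts as a hit.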